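The bonds to be made and broken are read from the reaction as drawn: `c1ccc([C:1]([CH:9]=[CH2:8])=[CH2:3])cc1.O=[N+]([O-])[C:6]#[C:5]C(F)(F)F>>O=[N+]([O-])[C:6]1=[C:5](C(F)(F)F)[CH2:3][C:1](c2ccccc2)=[CH:9][CH2:8]1`. The step drawn here, read from left to right, is a Diels-Alder reaction with an alkyne as the dienophile. Two bonds form, C8-C6 and C3-C5, and none breaks. The diene, `[CH2:8]=[CH:9][C:1](=[CH2:3])c1ccccc1`, is a chain of four carbons, C3, C1, C9 and C8, with a double bond at each end, C1-C3 and C8-C9, joined by the single bond C9-C1. C3 and C8 are its methylene ends, C9 bears one hydrogen, and C1 bears a phenyl group and no hydrogen. The dienophile, `O=[N+]([O-])[C:6]#[C:5]C(F)(F)F`, has just the two alkyne carbons C6 and C5 joined by a triple bond: C6 bears a nitro group and C5 a trifluoromethyl group, and neither carbon bears hydrogen. On the product side, C1-C3 drops to a single bond, and so does C8-C9. C9-C1 rises to a double bond, and the triple bond C6-C5 becomes a double bond. The product, `O=[N+]([O-])[C:6]1=[C:5](C(F)(F)F)[CH2:3][C:1](c2ccccc2)=[CH:9][CH2:8]1`, contains a ring of six carbon atoms, running C6, C5, C3, C1, C9, C8 and back to C6. Its two ring double bonds, C6-C5 and C9-C1, are separated on either side by a methylene carbon, C3 and C8. The methylene end C8 is now bonded to the nitro-bearing C6, and the methylene end C3 to the trifluoromethyl-bearing C5. C3 therefore lies between the carbon with the phenyl group and the carbon with the trifluoromethyl group. The energies are electronic, in the gas phase; each reaction energy is taken between the separate, relaxed molecules of the two sides; one set of geometries, optimised at B3LYP-D3(BJ)/def2-SVP, serves both levels. This step's reaction energy is -85.6 kcal/mol at M06-2X/def2-TZVP and -87.3 kcal/mol at ωB97M-V/def2-TZVP: a shift of -1.7 kcal/mol. Over 393 counted steps of this class, the median shift is -3.6 kcal/mol, with eight of ten between -4.7 kcal/mol and -2.4 kcal/mol; this step, not one of those counted, lies over that span. As to a further step of the class, take 3.6 kcal/mol off the value at M06-2X/def2-TZVP, and the result estimates that step's reaction energy at ωB97M-V/def2-TZVP, usually to within 1.2 kcal/mol, that span's farthest reach from its median; what the margin covers is the shift's spread among the counted steps, not the error of either level. For this step the rule yields -85.6 kcal/mol less 3.6 kcal/mol, that is -89.2 kcal/mol; the value computed at ωB97M-V/def2-TZVP is -87.3 kcal/mol, 1.9 kcal/mol away, outside the margin; taken over unchanged, the value at M06-2X/def2-TZVP would lie 1.7 kcal/mol from the one at ωB97M-V/def2-TZVP: closer than the rule's estimate.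

How often such an estimate holds was counted on some computed cases of the class; for further cases it may hold less often.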